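Nothing here is taken on trust, so begin with what is drawn. The six-membered ring of `C[c:11]1[n:5][n:9][cH:2][n:1][n:7]1` holds four nitrogens, N1, N5, N7 and N9, and two carbons: C11 bears a methyl group and C2 bears a hydrogen. In `[CH:6]#[C:4]C1CC1`, C6 bears a hydrogen and C4 bears a cyclopropyl group. The step as drawn is `C[c:11]1[n:5][n:9][cH:2][n:1][n:7]1.C1CC1[C:4]#[CH:6]>>C[C@@:11]12[N:5]=[N:9][C@@H:2]([N:1]=[N:7]1)[C:4](C1CC1)=[CH:6]2`. Here C11-C6 and C2-C4 form, while N5-N9 and N7-N1 rise to a double bond and C4-C6 drops from a triple to a double bond. In the product, C11 and C2 are linked through N5 and N9, through N7 and N1, and through C6 and C4.

As drawn, from left to right, this step is a Diels-Alder reaction of an azine with an alkyne.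

What should one expect from these structures alone? The forecaster reasoned that the four nitrogens would make the ring an electron acceptor and that the alkyne would supply the electrons. The cyclopropyl group on C4 should push electron density toward C6, which should make C6 the more nucleophilic end of the alkyne. The forecaster expected C11-C6 to form before C2-C4 because C6 would reach bonding distance sooner. The forecaster concluded that both bonds would be forming in a single transition state, with no intermediate, so that the path would run in one stage. The forecaster judged that this transition state would be central because the ring would have to pucker and its nitrogens would have to rehybridize, but it was mistaken about the nitrogens: the ring atoms that rehybridize are the carbons C11 and C2. It reasoned that the barrier would reflect an alkyne with only a mild donor and a weakly bound complex that would have to be partly unwound.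

Now to the calculation. The level is B3LYP-D3(BJ)/def2-SVP in the gas phase, the energies are given in electronic energy and a barrier is counted from the complex of the two partners, unless something else is named. Charges are IAO charges and bond orders are Wiberg bond orders in the IAO basis.

How far apart are C11 and C6, and C2 and C4, near the start of the stretch? At 4% of the stretch of the path in which the bonds change, the electronic energy at B3LYP-D3(BJ)/def2-SVP in the gas phase is 12.5 kcal/mol above the complex of the two partners, with C11-C6 at 2.53 Å (bond order 0.07), C2-C4 at 2.64 Å (0.05).

How many stages does the path run through? The blind forecast that the path would run in one stage holds: the path has a single stage.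

Where on this stretch does the saddle point sit? The transition state lies at 42% of the stretch of the path in which the bonds change.

How much have C11-C6 and C2-C4 changed by then? The blind forecast that the transition state would be central does not hold: the two forming bonds have made 31% of their change in bond order at the transition state, on average: by that measure (under 40% early, over 60% late) it is early; where it lies on the way, in per cent of the stretch, is another measure.

Do C11-C6 and C2-C4 change together, or one after the other? The blind forecast that C11-C6 would change before C2-C4 along the path stays open: the calculation does not settle it.

And how high is the saddle point? The calculation gives a barrier that comes to 22.7 kcal/mol above the complex of the two partners, in electronic energy at ωB97M-V/def2-TZVP//B3LYP-D3(BJ)/def2-SVP in the gas phase. At the level of the geometry there stands a barrier that comes to 21.5 kcal/mol above the complex of the two partners, in electronic energy at B3LYP-D3(BJ)/def2-SVP in the gas phase. The blind forecast of 19.0 kcal/mol for the barrier in electronic energy above the complex of the two partners at B3LYP-D3(BJ)/def2-SVP in the gas phase came out 2.5 kcal/mol too low.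

What has become of C11-C6 and C2-C4 near the close of the stretch? At 96% of the stretch of the path in which the bonds change, the electronic energy at B3LYP-D3(BJ)/def2-SVP in the gas phase is 21.2 kcal/mol below the complex of the two partners, with C11-C6 at 1.57 Å (bond order 0.96), C2-C4 at 1.61 Å (0.92). At 96% of that stretch the path is not yet at its end: the energy there lies 10.1 kcal/mol above the minimum at the product end of the path. The step has a reaction energy that comes to -31.3 kcal/mol between the minima at the two ends of the path, in electronic energy at B3LYP-D3(BJ)/def2-SVP in the gas phase.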